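`O=[N+]([O-])/[CH:9]=[CH:7]/[CH:5]=[CH2:3].CNC(=O)[CH:4]=[CH2:2]`

The ring where the bonds change has six atoms at the transition state, in both members: C3, C5, C7, C9, C4 and C2. The shape is exo in each, with the carbonyl group s-cis to the C2-C4 double bond. The diene `O=[N+]([O-])/[CH:9]=[CH:7]/[CH:5]=[CH2:3]` brings C3, C5, C7 and C9, with the nitro group on C9. The partner brings C2 and C4. Reading the step off the drawing, C3-C2 forms and C9-C4 forms. C5-C7 rises to a double bond, while C3-C5, C7-C9 and C2-C4 each drop to a single bond. The whole step for one member: `O=[N+]([O-])/[CH:9]=[CH:7]/[CH:5]=[CH2:3].CNC(=O)[CH:4]=[CH2:2]>>CNC(=O)[C@@H:4]1[C@@H:9]([N+](=O)[O-])[CH:7]=[CH:5][CH2:3][CH2:2]1`.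

Both members share the diene. The partner is `CNC(=O)[CH:4]=[CH2:2]` in the methylcarbamoyl member and `O=C[CH:4]=[CH2:2]` in the formyl member. The varied group stands on C4, and C4 is itself a reacting atom: the new bond C9-C4 closes right there. In both groups a carbonyl carbon is attached to C4. What changes is what that carbon carries: a hydrogen in the formyl member, a methylamino group in the methylcarbamoyl member.

Open questions for later me: how high is each barrier? Does anything move at C9-C4, next to the group? Does anything move at C3-C2, on the other end of the partner? What happens to the charges on the reacting carbons? Where does the step end?

Barriers now. Energies are given in electronic energy at ωB97M-V/def2-TZVP//B3LYP-D3(BJ)/def2-SVP in the gas phase, unless something else is named, and a barrier is counted from the separated molecules. In the calculation, going from the formyl member to the methylcarbamoyl member lowers the barrier in electronic energy above the separated molecules at ωB97M-V/def2-TZVP//B3LYP-D3(BJ)/def2-SVP in the gas phase by 3.2 kcal/mol, from 17.4 kcal/mol to 14.2 kcal/mol.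

On to the two transition states, side by side. The charges are IAO charges and the bond orders are of Wiberg's kind, in the IAO basis, at B3LYP-D3(BJ)/def2-SVP. Looking at progress, charges and evenness together, the two members are about the same in the mean share of their change in bond order that the two forming bonds have made, the charge on C3, the charge on C9, the charge on C2, the charge on C4 and the synchronicity, all at the transition state. Within the formyl member, which of the two new bonds has come further? At the transition state of the formyl member, C3-C2 is further along than C9-C4. And where on the path do the two saddle points sit? The transition state is early in both members.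

Each product is a six-membered ring with C5-C7 as its double bond: `CNC(=O)[C@H]1CCC=C[C@@H]1[N+](=O)[O-]` for the methylcarbamoyl member and `O=C[C@@H]1CCC=C[C@H]1[N+](=O)[O-]` for the formyl member. Setting the two ends of the step against the starting molecules, the reaction energy in electronic energy between the separate, relaxed molecules of the two sides at ωB97M-V/def2-TZVP//B3LYP-D3(BJ)/def2-SVP in the gas phase for the formyl member, -46.3 kcal/mol, is higher than that for the methylcarbamoyl member, -49.7 kcal/mol.

A second look at the barriers closes these notes: the barrier in electronic energy above the separated molecules at B3LYP-D3(BJ)/def2-SVP in the gas phase for the formyl member, 9.9 kcal/mol, is higher than that for the methylcarbamoyl member, 6.2 kcal/mol.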